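In `C[c:4]1[n:2][n:6][cH:11][n:10][n:8]1.c1ccc(S[CH:1]=[CH2:5])cc1>>C[C@:4]12[N:2]=[N:6][C@H:11]([N:10]=[N:8]1)[C@@H:1](Sc1ccccc1)[CH2:5]2` a methyl group sits on C4 and a hydrogen on C11, while a phenylthio group sits on C1 and C5 is a methylene end. The ring of `C[c:4]1[n:2][n:6][cH:11][n:10][n:8]1` has six atoms, four of them nitrogen, and `[CH2:5]=[CH:1]Sc1ccccc1` brings the alkene. C4-C5 and C11-C1 form, C5-C1 drops to a single bond, and N2-N6 and N8-N10 each rise to a double bond. As drawn, from left to right, this step is a Diels-Alder reaction of an azine with an alkene.

From the structures alone, the forecaster thought the four ring nitrogens made the ring a strong electron acceptor. It thought the methyl group on C4 would raise the barrier slightly. It reasoned that the sulfur lone pair would act as a donor. The forecaster concluded that the alkene should react readily with the ring. The forecaster argued that the strength of the new carbon-carbon bonds would outweigh the loss of a weak carbon-carbon pi bond and the ring pi system. On that account the step would release energy.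

For the energies that follow, barriers are counted from the separated molecules; unless something else is named they are given in electronic energy, in the gas phase, at ωB97M-V/def2-TZVP//B3LYP-D3(BJ)/def2-SVP. The calculation arrives at a barrier in electronic energy above the separated molecules at ωB97M-V/def2-TZVP//B3LYP-D3(BJ)/def2-SVP in the gas phase that comes to 13.8 kcal/mol. The blind forecast of 17.0 kcal/mol for the barrier in electronic energy above the separated molecules at ωB97M-V/def2-TZVP//B3LYP-D3(BJ)/def2-SVP in the gas phase came out 3.2 kcal/mol too high.

One saddle point can still carry several numbers. The next kind of energy brings a barrier in electronic energy with zero-point energy above the separated molecules at ωB97M-V/def2-TZVP//B3LYP-D3(BJ)/def2-SVP in the gas phase that comes to 15.8 kcal/mol. The enthalpy of activation is the heat content of the saddle point minus that of the separated molecules, with vibrational and thermal terms included beside the electronic energy. Its value here is a barrier in enthalpy above the separated molecules at ωB97M-V/def2-TZVP//B3LYP-D3(BJ)/def2-SVP in the gas phase that comes to 14.8 kcal/mol. Free energy opens with a barrier in free energy (harmonic, 1 atm) above the separated molecules at ωB97M-V/def2-TZVP//B3LYP-D3(BJ)/def2-SVP in the gas phase that comes to 31.6 kcal/mol. The treatment of low modes turns this into a barrier in free energy (low modes after Grimme, 1 atm) above the separated molecules at ωB97M-V/def2-TZVP//B3LYP-D3(BJ)/def2-SVP in the gas phase that comes to 31.2 kcal/mol. A change of standard state gives a barrier in free energy (harmonic, 1 M) above the separated molecules at ωB97M-V/def2-TZVP//B3LYP-D3(BJ)/def2-SVP in the gas phase that comes to 29.7 kcal/mol. Both changes applied give a barrier in free energy (low modes after Grimme, 1 M) above the separated molecules at ωB97M-V/def2-TZVP//B3LYP-D3(BJ)/def2-SVP in the gas phase that comes to 29.3 kcal/mol.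

Now the level of theory, on unchanged geometries. On the geometries optimised at B3LYP-D3(BJ)/def2-SVP, the saddle point's and those of the minima on both sides, the barrier in electronic energy above the separated molecules in the gas phase comes to 8.4 kcal/mol at B3LYP-D3(BJ)/def2-SVP, 13.4 kcal/mol at ωB97X-D/6-311+G(d,p), 16.4 kcal/mol at ωB97X-D/def2-TZVP and 13.8 kcal/mol at ωB97M-V/def2-TZVP. Against the geometry's own level, in electronic energy in the gas phase, the change from B3LYP-D3(BJ)/def2-SVP to ωB97X-D/6-311+G(d,p)//B3LYP-D3(BJ)/def2-SVP raises the barrier, counted from the separated molecules, by 5.0 kcal/mol. Likewise, in electronic energy in the gas phase, the change from B3LYP-D3(BJ)/def2-SVP to ωB97X-D/def2-TZVP//B3LYP-D3(BJ)/def2-SVP raises the barrier, counted from the separated molecules, by 8.0 kcal/mol.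

Last comes the end of the step. The blind forecast of -32.0 kcal/mol for the reaction energy in electronic energy between the separate, relaxed molecules of the two sides at ωB97M-V/def2-TZVP//B3LYP-D3(BJ)/def2-SVP in the gas phase came out 8.0 kcal/mol too low. The step delivers a reaction energy in electronic energy between the separate, relaxed molecules of the two sides at ωB97M-V/def2-TZVP//B3LYP-D3(BJ)/def2-SVP in the gas phase that comes to -24.0 kcal/mol. The path shows a reaction energy in electronic energy between the minima at the two ends of the path at ωB97M-V/def2-TZVP//B3LYP-D3(BJ)/def2-SVP in the gas phase that comes to -17.7 kcal/mol. The same path carries a reaction energy in electronic energy between the minima at the two ends of the path at B3LYP-D3(BJ)/def2-SVP in the gas phase that comes to -12.5 kcal/mol.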